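Student: Here is the step, `CN=[C:8]=[N:2]C.Fc1cc(F)cc([C:6](=[O:7])[OH:4])c1>>C/N=[C:8](/[NH:2]C)[O:7][C:6](c1cc(F)cc(F)c1)=[O:4]`: which bonds have to be made, which have to be broken, and what stands at each reacting atom?

Tutor: The bonds to be made are N2-H4 and C8-O7, and the bond to be broken is O4-H4. As drawn, from left to right, this step is an addition of a carboxylic acid to a carbodiimide over a ring of six, giving the O-acylisourea. The atoms of that ring are H4, O4, C6, O7, C8 and N2. On the left stands the carbodiimide `CN=[C:8]=[N:2]C`: its central carbon C8 carries two double bonds, one to N2 and one to the other nitrogen, and each nitrogen bears a methyl group. Beside it stands the acid `[O:7]=[C:6]([OH:4])c1cc(F)cc(F)c1`, a benzene ring with a carboxylic acid group and two fluorine atoms, each fluorine meta to that group. In the acid group, C6 is joined to a ring carbon, doubly to O7 and singly to O4, and O4 carries H4. On the right stands one molecule, the O-acylisourea `C/N=[C:8](/[NH:2]C)[O:7][C:6](=[O:4])c1cc(F)cc(F)c1`. H4 passes from O4 to N2, and N2-C8 drops to a single bond. N2 then has three neighbours: the former H4, its methyl carbon and C8. C8 has three neighbours as well: N2 and O7 by single bonds, the other nitrogen by a double bond. O7-C6 drops to a single bond, and C6-O4 rises to a double bond. O4 ends with C6 as its only neighbour, and O7 has two, C6 and C8.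

Reaction energies are differences between the separate, relaxed molecules of the two sides; the comparison is of electronic energies in the gas phase; the two levels differ in how the energy is computed, not in the structures: the geometries are those of B3LYP-D3(BJ)/def2-SVP. At B3LYP-D3(BJ)/def2-SVP this step's reaction energy is -20.8 kcal/mol; at ωB97M-V/def2-TZVP it is -18.6 kcal/mol: the reaction energy shifts by +2.2 kcal/mol. In this class, with 49 steps counted, the same change of level shifts the reaction energy by +2.3 kcal/mol in the median, by +2.0 kcal/mol to +3.1 kcal/mol in eight of ten; among those counted, this step lies inside that span. With a further step of this class in hand, the class's rule gives that step's reaction energy at ωB97M-V/def2-TZVP as the one at B3LYP-D3(BJ)/def2-SVP plus 2.3 kcal/mol; 0.8 kcal/mol is the margin, as far as that span reaches from the median; it is the shift's spread that the margin measures: how near either level comes to the true value is another matter. For this step the rule yields -20.8 kcal/mol plus 2.3 kcal/mol, that is -18.5 kcal/mol; at ωB97M-V/def2-TZVP the calculation gives -18.6 kcal/mol; the two values lie 0.1 kcal/mol apart, inside the margin.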